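Looking at `FC(F)(F)/[C:4](=[CH:6]/[C:2](c1ccccn1)=[O:7])[O:3][SiH3:8]>>FC(F)(F)[C:4](/[CH:6]=[C:2](/c1ccccn1)[O:7][SiH3:8])=[O:3]`, which bonds change, and what does each reacting atom carry on either side?

O7-Si8 has to be made and O3-Si8 has to be broken. The step drawn here, read from left to right, is a 1,5-shift of a silyl group between the two oxygens of a silyl enol ether of a 1,3-dicarbonyl compound.

Take the reactant `[O:7]=[C:2](/[CH:6]=[C:4](\[O:3][SiH3:8])C(F)(F)F)c1ccccn1` and read along its reacting atoms. Si8 is a silicon carrying three hydrogens, and its one bond to oxygen goes to O3. O3 is joined by single bonds to Si8 and to C4. C4 carries the trifluoromethyl group and is joined to C6 by a double bond. C6 carries one hydrogen and is joined to C2 by a single bond. C2 is a carbonyl carbon: it has a double bond to O7 and a single bond to a pyridine ring, at the ring carbon next to the ring nitrogen. O7 is bonded to C2 alone. The two oxygens are therefore linked through the three carbons C4, C6 and C2. The pyridine ring has six ring atoms, five carbons and one nitrogen.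

Now the changes along that path. Besides the exchange at silicon, four bonds change order in the same step. C4-O3 rises to a double bond. C2-C6 rises to a double bond. C6-C4 drops to a single bond, and O7-C2 drops to a single bond. The silyl group keeps its three hydrogens, and the trifluoromethyl group, the pyridine ring and the hydrogen on C6 stay where they are drawn.

The product `[O:3]=[C:4](/[CH:6]=[C:2](\[O:7][SiH3:8])c1ccccn1)C(F)(F)F` is an isomer of the reactant with the silyl group on O7: C2 now bears the pyridine ring and O7, and O3 is the carbonyl oxygen of a ketone at C4, beside the trifluoromethyl group.

Both barriers count from the reactant at its lowest located minimum, at B3LYP-D3(BJ)/def2-SVP, with geometries and harmonic frequencies of that level, as an ideal gas at 298.15 K and 1 atm; in this class one molecule passes through the saddle point. A Gibbs free energy of activation adds to the electronic barrier the changes in zero-point energy, thermal enthalpy and, times minus the temperature, entropy. The barrier goes from 6.6 kcal/mol in electronic energy to 7.3 kcal/mol in free energy: by +0.7 kcal/mol. By itself the entropy term is +1.3 kcal/mol: on one molecule's way to the saddle point, translation and nearly all rotation stay as they were. 106 reactions counted for the class: a median correction of +1.2 kcal/mol, four in five between +0.4 kcal/mol and +2.2 kcal/mol; here it lies inside that range. A margin of 1.0 kcal/mol around the electronic barrier plus 1.2 kcal/mol took in at least four in five of these reactions: keep it for a further reaction. Here: 7.8 kcal/mol by the sum, 7.3 kcal/mol by the calculation: 0.5 kcal/mol apart, inside the margin.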